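Which bonds have to change in `N#[C:4][C:1](=[O:9])[OH:6]>>[O+:9]#[C-:1].N#[C:4][OH:6]`? O6-C4 has to form, and C1-C4 and C1-O6 have to break. C1-O9 is drawn double on the left and triple on the right. So the cyano group and the hydroxyl oxygen stay in one product, with O6 now on C4, while C1 and O9 leave as the other product.

A sceptic asks next where any number for this step comes from. In the calculation, the saddle point and the minima on both sides were optimised at B3LYP-D3(BJ)/def2-SVP in gas phase, and every other level named here is a single point on those geometries. At the saddle point, three of the four labelled atoms form a ring, and a bond that changes lies outside it. What has to be known now? How far does the barrier differ from one level to another, what does the dispersion term contribute, and how high is the barrier at each level?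

Energies are given in electronic energy at B3LYP-D3(BJ)/def2-SVP in the gas phase, unless something else is named, and a barrier is counted from the minimum at the reactant end of the path. Start with the dispersion term itself: at B3LYP-D3(BJ)/def2-SVP, in electronic energy, the D3(BJ) dispersion term moves the barrier, counted from the minimum at the reactant end of the path, by 0.1 kcal/mol, which counts as about the same. And on a move to another level entirely? In electronic energy in the gas phase, the change from B3LYP-D3(BJ)/def2-SVP to M06-2X/def2-TZVP//B3LYP-D3(BJ)/def2-SVP raises the barrier, counted from the minimum at the reactant end of the path, by 3.0 kcal/mol. The remaining level needs the same check, and in electronic energy in the gas phase, the change from B3LYP-D3(BJ)/def2-SVP to ωB97M-V/def2-TZVP//B3LYP-D3(BJ)/def2-SVP moves the barrier, counted from the minimum at the reactant end of the path, by 0.3 kcal/mol, which counts as about the same.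

With the shifts in hand, how high is the barrier itself? Keeping the structures of the saddle point and of the minima on both sides as B3LYP-D3(BJ)/def2-SVP gave them, the barrier in electronic energy above the minimum at the reactant end of the path in the gas phase is 78.7 kcal/mol at B3LYP-D3(BJ)/def2-SVP, 78.8 kcal/mol at B3LYP/def2-SVP, 81.7 kcal/mol at M06-2X/def2-TZVP and 79.1 kcal/mol at ωB97M-V/def2-TZVP.

One question stays open at each level: what energy separates the two ends of the path? The step as a whole carries a reaction energy in electronic energy between the minima at the two ends of the path at B3LYP-D3(BJ)/def2-SVP in the gas phase that comes to 21.8 kcal/mol. Beside it stands a reaction energy in electronic energy between the minima at the two ends of the path at B3LYP/def2-SVP//B3LYP-D3(BJ)/def2-SVP in the gas phase that comes to 21.1 kcal/mol. Next comes a reaction energy in electronic energy between the minima at the two ends of the path at M06-2X/def2-TZVP//B3LYP-D3(BJ)/def2-SVP in the gas phase that comes to 15.9 kcal/mol. The remaining entry is a reaction energy in electronic energy between the minima at the two ends of the path at ωB97M-V/def2-TZVP//B3LYP-D3(BJ)/def2-SVP in the gas phase that comes to 16.6 kcal/mol.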